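As drawn in `C[CH:4]=[N+:6]=[N-:9].c1ccc(C[C:3]#[CH:8])nc1>>C[C@H:4]1[N:6]=[N:9][CH:8]=[C:3]1Cc1ccccn1`, the diazo carbon C4 of diazoethane carries a methyl group and one hydrogen and is doubly bonded to the central nitrogen N6, which has a formal positive charge; the terminal nitrogen N9 has a formal negative charge. The second molecule is a terminal alkyne with a pyridine ring on its propargylic carbon. In it, C8 is the alkyne carbon that carries hydrogen, and C3, triply bonded to C8, carries a methylene group. That methylene group links C3 to the ring carbon next to the pyridine nitrogen. The carbon end of diazoethane bonds to the substituted alkyne carbon as C4-C3 forms, and the terminal nitrogen bonds to the alkyne carbon bearing hydrogen as N9-C8 forms. Two bonds form and none breaks, while C4-N6 drops to a single bond and C3-C8 drops to a double bond. The product holds a new ring of five atoms, in which C4 is a saturated carbon and a stereocentre, and N6 and N9 bear no formal charge.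

A card (the numbers of one class's reactions, counted together) of this reaction's class rests on 44 reactions that we have computed ourselves; each is, as drawn, a 1,3-dipolar cycloaddition of a diazo compound to an alkyne; these reactions all pair a diazo compound with a terminal alkyne; where a reaction has more than one path, the card counts the one that bonds the substituted carbon of the alkyne to the carbon end of the dipole. Electronic energies throughout, at ωB97M-V/def2-TZVP//B3LYP-D3(BJ)/def2-SVP in the gas phase; barriers are measured from the separated molecules. The card's barriers: median 15.3 kcal/mol; eight in ten from 12.3 kcal/mol to 18.8 kcal/mol. The card checks itself: one member is left out and estimated by the median of the rest, and so each in turn; the mean miss is 2.6 kcal/mol, and for 55% of the members the estimate comes within two kcal/mol. The estimate for this reaction is 15.6 kcal/mol: the median of the members beside it. Computed for this reaction itself, the barrier is 14.9 kcal/mol. That lies inside the span of the card's middle eight tenths. By 0.7 kcal/mol the estimate is too high: a miss smaller than the card's mean error, 2.6 kcal/mol. At the saddle point, the card has C4-C3 between 2.24 Å and 2.34 Å in eight of ten reactions and estimates 2.27 Å; calculated: 2.26 Å; the card has N9-C8 between 2.12 Å and 2.33 Å in eight of ten reactions and estimates 2.30 Å; calculated: 2.32 Å.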